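Read the groups at the reacting atoms straight off the drawing: `O=[S@@:5](c1ccco1)[O:2][CH2:3][CH:6]=[CH2:1]>>O=[S@:5](c1ccco1)([CH2:1][CH:6]=[CH2:3])=[O:2]`. The step drawn here, read from left to right, is a [2,3] rearrangement of an allyl sulfinate to an allyl sulfone. What do you see on the left? S5 carries three groups: a furan ring, joined through the ring carbon next to the ring oxygen; an oxygen drawn double; and O2, drawn single. O2 carries the allyl chain: the methylene C3 sits on O2, then comes C6 with its one hydrogen, then the terminal methylene C1, joined to C6 by a double bond. And on the right? S5 holds two oxygens drawn double, O2 being one of them, and its other two partners are the furan ring and C1. The chain now has its double bond between C6 and C3, at the end that is free of sulfur. Which bonds change? C1-S5 forms and C3-O2 breaks. C6-C3 rises to a double bond, C1-C6 drops to a single bond, and O2-S5 rises to a double bond. How large is the ring at the saddle point? The reacting atoms form a ring of five atoms. No structure was relaxed in a solvent model: each such model acts on the gas-phase geometries as they are; the level is B3LYP-D3(BJ)/def2-SVP throughout, and the kind of energy is electronic; every barrier is taken from the reactant at its lowest located minimum. From a conductor-like polarizable continuum model of acetonitrile to the SMD (solvation model based on density) continuum model of acetonitrile this step's barrier goes from 34.5 kcal/mol to 35.3 kcal/mol; that makes a shift of +0.8 kcal/mol. In the class as counted, 96 steps, the median shift of the barrier is +0.5 kcal/mol; eight of ten lie between +0.3 kcal/mol and +0.9 kcal/mol; this step belongs to those counted and lies within that span. As for a further step of this class, its barrier in the conductor-like model of acetonitrile plus 0.5 kcal/mol stands for the one in the SMD model of acetonitrile, the margin being 0.4 kcal/mol, the span's greatest distance from the median; the margin tells how well the one model's barrier can stand in for the other's, nothing on either model's accuracy; at 0.4 kcal/mol the margin is over half of the median's 0.5 kcal/mol: the rule says which way the barrier shifts rather than how far. Taking this step as the case, 34.5 kcal/mol plus 0.5 kcal/mol is 35.0 kcal/mol; computed in the SMD model of acetonitrile, the barrier is 35.3 kcal/mol, so that 0.3 kcal/mol lies between the two, inside the margin; had nothing been added, 0.8 kcal/mol would lie between the two.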